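Four bonds define the step `CC(C)(C)O[C@:4](Oc1ccccc1)([N@@H+:3](Cc1ccccc1)[C@@H](CO)C(=O)N1CCCC1)[O-:11].c1c[c:8](=[O:6])[nH:5]cc1>>O=C(N1CCCC1)[C@H](CO)[N:3](Cc1ccccc1)[C@@:4](Oc1ccccc1)(OC(C)(C)C)[OH:11].[c:8]1([OH:6])[n:5]cccc1`: O11-H5 and H3-O6 form, while N3-H3 and N5-H5 break. As drawn, the step is a proton relay by way of 2-pyridone which converts a zwitterionic tetrahedral adduct into the neutral form. In the substrate, C4 carries a tert-butoxy group, a phenoxy group, the formally negative O11 and the formally positive N3. Besides H3, N3 bears a benzyl group and a carbon that holds a hydroxymethyl group and a carbonyl group joined to a pyrrolidine ring. In the pyridone, H5 is bonded to the ring atom N5, and O6 is the carbonyl oxygen on the neighbouring C8. On the right of the arrow, the former H5 is bonded to O11 and the former H3 to O6, N3 carries no charge, and N5 carries no hydrogen. Two hydrogens therefore change partners between the two molecules. What do the four bonds look like at the saddle point?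

On the reactant side, the two bonds that break show an N3-H3 separation of 1.04 Å at the path's reactant end and an N5-H5 distance of 1.05 Å at the path's reactant end. Which of these two bonds is the shorter at the saddle point? N3-H3 in the transition state, 1.19 Å, is shorter than N5-H5, 1.55 Å. And which of the two new bonds is the shorter there? O11-H5 at the transition state, 1.05 Å, is shorter than H3-O6, 1.33 Å.

How far has each bond changed at that point? In what follows, the bond orders are Wiberg values, computed with GFN2-xTB. Around H5, the saddle point has an O11-H5 bond order of 0.67 in the transition state and an N5-H5 bond order of 0.19. Around H3, it has an N3-H3 bond order of 0.55 and an H3-O6 bond order of 0.32. The two heavy-atom bonds next to the reacting oxygens appear in the same structure, with a C4-O11 bond order of 1.06 and an O6-C8 bond order of 1.33.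

What is the barrier, and what is the reaction energy? For the energies, barriers start from the minimum on the reactant side, as gas-phase free energy (298 K and 1 atm, low modes after Grimme), unless noted; in that minimum the molecules lie together as one complex. The neural network potential OrbMol v2 gave energies and coordinates. The calculation gives the step a 4.5 kcal/mol barrier. For the two sides of the arrow, it has a reaction energy that comes to 1.9 kcal/mol between the minima at either end, the products staying together as one complex. The barrier is that of a single initial conformer. The potential aims to copy ωB97M-V in def2-TZVPD. The energy of the saddle point was lowered by three tenths of a kcal/mol, a correction fitted to DFT on like steps.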